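The groups on and next to the reacting atoms can be read from the reaction as drawn: `O=c1o[cH:6][cH:4][cH:5][cH:9]1.C[C:3]#[C:2]Br>>C[C:3]1=[C:2](Br)[C@H:9]2C(=O)O[C@@H:6]1[CH:4]=[CH:5]2`. The step drawn here, read from left to right, is a Diels-Alder reaction of a 2-pyrone with an alkyne. In the pyrone ring, C6 carries one hydrogen and is bonded to the ring oxygen, while C9 carries one hydrogen and is bonded to the carbonyl carbon. C4 and C5 lie between these two atoms, each with one hydrogen. The alkyne has a methyl group on C3 and a bromine atom on C2. Two bonds form: C9-C2 pairs the bromine-bearing alkyne carbon with the ring carbon beside the carbonyl carbon, and C6-C3 pairs the methyl-bearing alkyne carbon with the ring carbon beside the oxygen. C4-C6 and C9-C5 each drop to a single bond, C5-C4 rises to a double bond, and the triple bond C2-C3 becomes a double bond. In the product, the ester group links C9 and C6 across a six-membered carbocycle. As its zero a barrier has the separated molecules; a solvent model enters by single points alone, on the geometries optimised in the gas phase; the level is B3LYP-D3(BJ)/def2-SVP throughout, and the kind of energy is electronic. For this step the calculation gives a barrier of 20.8 kcal/mol in the gas phase and of 21.2 kcal/mol in a conductor-like polarizable continuum model of acetonitrile, a shift of +0.4 kcal/mol with the change of medium. With 389 steps of this class counted, the shift of the barrier has +1.3 kcal/mol as its median and +0.4 kcal/mol to +2.2 kcal/mol as the span of eight in ten; this step is one of the counted; it lies at the lower edge of that span. If a further step of this class is in question, the class's rule gives that step's barrier in the conductor-like model of acetonitrile as the one in the gas phase plus 1.3 kcal/mol; the margin on that is 0.9 kcal/mol, the farthest that the span runs from its median; such a margin leaves the continuum model's own error aside; at 0.9 kcal/mol the margin is over half of the median's 1.3 kcal/mol: the rule says which way the barrier shifts rather than how far. Worked through for this step, 20.8 kcal/mol plus 1.3 kcal/mol equals 22.1 kcal/mol; the calculation in the conductor-like model of acetonitrile gives 21.2 kcal/mol, a distance of 0.9 kcal/mol, inside the margin; without the 1.3 kcal/mol of the rule the gap is 0.4 kcal/mol, the smaller of the two: here the 1.3 kcal/mol takes the estimate further off.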